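On seeing `[O:3]=[CH:7]C[CH2:5][CH:6]=[O:1]` drawn beside `[OH:3][C@@H:7]1C[CH:5]=[CH:6][O:1]1`, the forecaster thought of one closed loop of six reacting atoms: O3, H5, C5, C6, O1 and C7. The labelled reaction is `C([CH:7]=[O:3])[CH2:5][CH:6]=[O:1]>>C1[C@@H:7]([OH:3])[O:1][CH:6]=[CH:5]1`. The bookkeeping can be read straight off the drawings. H5 sits on C5, the carbon next to the C6 aldehyde. C5-H5 breaks and O3-H5 forms, which puts the hydrogen on the oxygen of the other aldehyde. O1-C7 forms, and that closes a five-membered ring holding O1, C6, C5, one methylene carbon and C7. C6-C5 rises to a double bond, O1-C6 drops to a single bond, and C7-O3 drops to a single bond that now carries the hydroxyl group.

The forecaster reasoned that pulling a hydrogen off a carbon beside a single carbonyl group with neither acid nor base to help should cost a good deal. It thought the six-atom loop would ease the transfer compared with a lone enolization. It also expected the chain to pay a price for wrapping round into that loop. On those grounds the forecaster expected a high barrier. The forecaster judged that the bonds given up and the bonds made should come close to balancing, and it expected from this balance a hydrogen roughly midway between C5 and O3. The forecaster held that O1-C7 would depend on enol character building up in the other aldehyde, so it expected this contact to be still long at the top of the climb. Overall it guessed a central transition state.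

Now to what the calculation gives for the geometry at the saddle point. It finds 1.19 Å for O3-H5 and 2.13 Å for O1-C7 and 1.56 Å for C5-H5 at the transition state. That puts the hydrogen nearer to O3 than the roughly midway position the forecaster expected. For scale, the same hydrogen starts with C5-H5 at 1.10 Å at the reactant end of the path. The finished molecule shows O3-H5 at 0.97 Å at the product end of the path and O1-C7 at 1.45 Å. The saddle point has a single imaginary frequency of 1361i cm-1. Within that motion, C5-H5 makes up 52% of the stretching of the three forming and breaking bonds in the imaginary mode, and O3-H5 makes up 47% of the stretching of the three forming and breaking bonds in the imaginary mode. As for the ring closure, O1-C7 makes up 0% of the stretching of the three forming and breaking bonds in the imaginary mode.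

How far has each bond gone? One convention is needed here: by bond order is meant the Wiberg bond order in the IAO basis, by charge the IAO charge, at B3LYP-D3(BJ)/def2-SVP. The calculation says that C5-H5 stands at 65% of its change in bond order at the transition state, and that O3-H5 stands at 56% of its change in bond order. For the ring-closing contact, O1-C7 stands at 32% of its change in bond order. The calculation adds that at the transition state, O1-C7 is less advanced than O3-H5. On the travelling hydrogen itself it gives a charge of 0.16 e on H5 at the reactant end of the path and then a charge of 0.29 e on H5 at the transition state. As for the course of events, along the path the bonds change in one stage.

The cost comes next, and it needs its own convention: what follows is electronic energy at M06-2X/def2-TZVP on geometries from B3LYP-D3(BJ)/def2-SVP in the gas phase wherever nothing else is named, with each barrier counted from the minimum at the reactant end of the path. The calculation gives a 45.8 kcal/mol barrier in electronic energy above the minimum at the reactant end of the path at M06-2X/def2-TZVP//B3LYP-D3(BJ)/def2-SVP in the gas phase. For the balance between starting dialdehyde and ring product it gives a reaction energy of 2.4 kcal/mol in electronic energy between the minima at the two ends of the path at M06-2X/def2-TZVP//B3LYP-D3(BJ)/def2-SVP in the gas phase.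

That leaves the guesses, one at a time. On the height of the climb, the blind forecast of 38.0 kcal/mol for the barrier in electronic energy above the minimum at the reactant end of the path at M06-2X/def2-TZVP//B3LYP-D3(BJ)/def2-SVP in the gas phase came out 7.8 kcal/mol too low. On the hydrogen's new partner, the blind forecast of 1.30 Å for O3-H5 at the transition state came out 0.11 Å too long, which counts as a hit. On the ring closure, the forecast of 2.02 Å for O1-C7 came out 0.11 Å too short, which counts as a hit. On the look of the saddle point, the blind forecast that the transition state would be central holds: the transition state is central.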